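`COC(=O)[N-:7][N+:6](C)=[CH2:4].C[CH:5]=[CH2:9]>>COC(=O)[N:7]1[N:6](C)[CH2:4][CH2:9][C@H:5]1C`

`COC(=O)[N-:7][N+:6](C)=[CH2:4].C[Se][CH:5]=[CH2:9]>>COC(=O)[N:7]1[N:6](C)[CH2:4][CH2:9][C@@H:5]1[Se]C`

Taken from left to right as drawn, the one reaction is a 1,3-dipolar cycloaddition of an azomethine imine to an alkene and so is the other.

The single change between the two structures is the group on C5: the methyl member has a methyl group there, and the methylseleno member has a methylseleno group, attached through its selenium atom. The left-hand side of each reaction holds two molecules. One is the azomethine imine, in which N6 carries a positive charge, a methyl group and a double bond to the methylene carbon C4, while N7 carries a negative charge and a methoxycarbonyl group. The other is the alkene, with a double bond between C5 and the terminal carbon C9. The right-hand side of each reaction holds one molecule, a five-membered ring made up of N7, N6, C4, C9 and C5, and it carries no formal charges. In both members, the right-hand side has two new bonds, C4-C9 and N7-C5. C4-N6 drops to a single bond, and C9-C5 drops to a single bond. On the left-hand side, the changed group sits directly on C5, an alkene carbon whose bonds change. On the right-hand side, it sits on that same atom, now a ring carbon bonded to N7.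

The structures of reactants and products were optimised once, in the gas phase, and both media use them; the level B3LYP-D3(BJ)/def2-SVP and electronic energy are common to the four reaction energies; a reaction energy is, for both members, the difference between the separate, relaxed molecules of the two sides, left-hand side subtracted from right-hand side; a difference of 1.0 kcal/mol or less is too close to call; above that, the lower reaction energy is the more negative or less positive one.

The methyl member has a reaction energy of -50.8 kcal/mol in the gas phase, the methylseleno member one of -52.3 kcal/mol, so that the methylseleno member lies 1.5 kcal/mol lower.

The reaction energies in a conductor-like polarizable continuum model of acetonitrile are -46.6 kcal/mol (the methyl member) and -46.7 kcal/mol (the methylseleno member): too close to call, the difference being 0.1 kcal/mol.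

The difference, the methylseleno member's reaction energy less the methyl member's, is itself a reaction energy: that of a formal exchange, the methylseleno member's reaction run forwards and the methyl member's run backwards.

The methyl member's reaction energy shifts by +4.2 kcal/mol between the gas phase and the conductor-like model of acetonitrile; the methylseleno member's shifts by +5.6 kcal/mol; that takes the difference from -1.5 kcal/mol to -0.1 kcal/mol: a change of 1.4 kcal/mol.

From 146 reactions of this class 113 pairs were formed and counted: the median shift of a reaction energy is 4.2 kcal/mol in size, the median change of a difference 1.0 kcal/mol; eight in ten differences change by 1.7 kcal/mol or less; a lower member can be named in the gas phase in 82 pairs: in the conductor-like model of acetonitrile the same member is lower in 71, the other in 1, and the call is too close in 10; this pair was itself counted.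

For a pair of the class that was not counted, carry the difference in the gas phase over unchanged; eight times out of ten the difference in the conductor-like model of acetonitrile lies within 1.7 kcal/mol of that; of the 82 ranked pairs the ranking survives in 71; one reaction energy alone shifts by 4.2 kcal/mol in the median, at least double the 1.0 kcal/mol of a difference; what is measured is the change of medium, not the error of the continuum model.

For this pair the rule is off by 1.4 kcal/mol, a miss within the 1.7 kcal/mol that covers eight pairs in ten; the methylseleno member lies lower in the gas phase, while in the conductor-like model of acetonitrile no lower member can be named.

How often such an estimate holds was counted on some computed cases of the class; for further cases it may hold less often.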